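Look at this reaction and ask which bonds have to be made and which have to be broken: `N#C[C:8]1=[C:1](C#N)[C@H:6]2[CH2:3][CH2:2][C@@H:11]1[CH:5]=[C:10]2c1ccoc1>>N#C[c:8]1[c:1](C#N)[cH:6][c:10](-c2ccoc2)[cH:5][cH:11]1.[CH2:3]=[CH2:2]`. Which bonds break? C6-C3 and C11-C2, and these are the only two that go. Which new bonds form between atoms that were apart? None. What is made lies in bonds that already stand. C2-C3 rises to a double bond, and that pair of carbons leaves as ethene.

Now read the reactant as a ring system. C6 and C11 are the bridgehead carbons, and three bridges join them. One bridge is the pair C1 and C8, joined by a double bond, each carbon bearing a cyano group. The second is the pair C5 and C10, also joined by a double bond, with a furan ring on C10. The third is the saturated pair C3 and C2, with C3 on C6 and C2 on C11. Any two bridges make a six-membered ring with the bridgeheads.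

What remains when the third bridge leaves? The ring of C6, C1, C8, C11, C5 and C10, and in the product it is a benzene ring. Count its double bonds as you draw them: two in the reactant, three in the product with alternating bonds. So C6-C1, C6-C10, C8-C11 and C11-C5 gain double-bond character, and C1-C8 and C5-C10 give up part of theirs.

Where do the groups end up? The cyano groups stay on the neighbouring carbons C1 and C8, and the furan ring stays on C10, across the ring from C8. Does any hydrogen move? No: C6, C11 and C5 keep one hydrogen each, and C2 and C3 keep two each. One molecule becomes two, and nothing comes in from outside.

How high is the saddle point between these two ends?

Each number in a solvent rests on single points at the gas-phase geometries, in electronic energy at B3LYP-D3(BJ)/def2-SVP, and is set against the gas phase; the barrier is counted from the minimum at the reactant end of the path; up to 0.5 kcal/mol counts as about the same. For this step, the calculation gives a barrier of 31.2 kcal/mol in the gas phase. The bonds at stake are C6-C3 and C11-C2, the two that tie the C2-C3 unit to the ring. In the conductor-like model acetonitrile lowers the barrier by 1.1 kcal/mol and toluene lowers it by 0.6 kcal/mol. In SMD acetonitrile lowers the barrier by 0.3 kcal/mol and toluene raises it by 0.3 kcal/mol: both count as about the same as in the gas phase. The two continuum models part most for toluene: SMD gives a barrier 0.9 kcal/mol higher than the conductor-like model. The furan ring on C10 keeps its own ring bonds throughout the step. The charges are IAO charges. The labelled atoms as drawn are C1, C8, C5 and C10 of the two unsaturated bridges, the bridgeheads C6 and C11, and the methylene carbons C2 and C3; at them C6-C3 and C11-C2 break, and C6-C1, C6-C10, C8-C11, C11-C5, C2-C3, C1-C8 and C5-C10 change in order. Signs aside, the labelled atoms bear about as much charge at the transition state as at the reactant end of the path. Take 100 steps computed alike whose labelled atoms bear about as much charge, signs aside, at the transition state: acetonitrile in the conductor-like model lowers the barrier in 46 of them, leaves it about the same in 36 and raises it in 18; this step is among the 46 with the lower barrier; in SMD acetonitrile leaves this step's barrier about the same.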